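`C[C:8](C)=[CH:9][NH2:4].N[C:7]#[CH:6]`

Student: How high is the barrier when these two molecules join, and what does the transition state look like?

Tutor: Let me begin with what a forecaster thought who saw only the drawn structures. The forecaster pictured one cyclic passage of six atoms in which a hydrogen changes hands while a carbon-carbon bond closes. The forecaster reasoned that the amino group of the alkyne would push electron density onto the terminal carbon C6. That carbon, it reasoned, would then pull H4 away from nitrogen while the carbon-carbon contact was still long. For that reason the forecaster expected an N4-H4 bond already stretched and a C8-C7 separation well beyond bonding length. On the energy, the forecaster argued that a neutral nitrogen would be a reluctant giver of hydrogen and that building a fully substituted carbon at C8 would cost something, so it guessed a barrier to suit. The forecaster thought that trading an alkyne pi bond for two sigma bonds should release energy, so that the transition state should not be late. Its committed guess on that point was a central transition state.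

Now the structures themselves, so that we share names. To fix the names, partner A is `C[C:8](C)=[CH:9][NH2:4]`, which bears N4, H4, C8 and C9, and partner B is `[CH:6]#[C:7]N`, which bears C6 and C7. Reading the drawing of `C[C:8](C)=[CH:9][NH2:4].N[C:7]#[CH:6]>>[H]/[N:4]=[CH:9]/[C:8](C)(C)[C:7](N)=[CH2:6]`, H4 leaves N4 and ends on C6. That means N4-H4 breaks and H4-C6 forms. The bond C8-C7 forms as well, and C8 then carries its two methyl groups, C9 and C7. In the product, `[H]/[N:4]=[CH:9]/[C:8](C)(C)[C:7](=[CH2:6])N`, N4-C9 rises to a double bond, C8-C9 drops to a single bond, and the former triple bond C7-C6 is drawn double. The reacting atoms N4, H4, C6, C7, C8 and C9 make up the ring of six atoms at the transition state, and the path runs in one stage.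

Take the geometry next, starting with the hydrogen. In the optimised structures the hydrogen starts from an N4-H4 distance of 1.02 Å at the reactant end of the path, and the saddle point has an N4-H4 distance of 1.26 Å at the transition state. On this length, the forecast of 1.30 Å for N4-H4 is 0.04 Å longer than the calculated value and counts as a hit. On its other side the hydrogen faces C6 with an H4-C6 distance of 1.39 Å, to be set against an H4-C6 distance of 1.09 Å at the product end of the path.

The carbon-carbon contact is the other length to ask about. The saddle point shows a C8-C7 distance of 2.41 Å at the transition state, and the finished bond is a C8-C7 distance of 1.53 Å at the product end of the path. The blind forecast of 2.20 Å for C8-C7 at the transition state is 0.21 Å shorter than the calculated value.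

How far has each bond come? A word on the measures: the bond orders are of Wiberg's kind, in the IAO basis and the charges are IAO charges, at B3LYP-D3(BJ)/def2-SVP. By that count N4-H4 has made 47% of its change in bond order at the transition state, and H4-C6 has made 44% of its change in bond order. For the hydrogen's two bonds, N4-H4 and H4-C6 are about equally far along at the transition state. For the carbon-carbon bond, C8-C7 has made 28% of its change in bond order at the transition state. The calculation adds that on average the three forming and breaking bonds stand at 40% of their change in bond order, along with a synchronicity of 0.85 at the transition state. As to where the saddle point lies along the path, the blind forecast that the transition state would be central does not hold: the transition state is early.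

Does charge pass between the two molecules on the way? In the calculation partner A has given up 0.03 e of charge at the transition state, and partner B has taken up 0.03 e of charge at the transition state.

That leaves your first question, the height. The convention comes first: what follows is electronic energy at ωB97M-V/def2-TZVP on geometries from B3LYP-D3(BJ)/def2-SVP in the gas phase wherever nothing else is named, with each barrier counted from the separated molecules. It helps to see what the climb is made of at the level of the geometries, where the 30.9 kcal/mol of electronic energy to distort partner A, the 20.4 kcal/mol of electronic energy to distort partner B and the electronic interaction energy of -31.9 kcal/mol between them add up to the barrier of 19.4 kcal/mol in electronic energy above the separated molecules at B3LYP-D3(BJ)/def2-SVP in the gas phase. The two other levels then speak on the same structures. One of them yields a 29.2 kcal/mol barrier in electronic energy above the separated molecules at M06-2X/def2-TZVP//B3LYP-D3(BJ)/def2-SVP in the gas phase. The other, the reference of this answer, yields a 28.8 kcal/mol barrier in electronic energy above the separated molecules at ωB97M-V/def2-TZVP//B3LYP-D3(BJ)/def2-SVP in the gas phase. Against that number, the blind forecast of 30.0 kcal/mol for the barrier in electronic energy above the separated molecules at ωB97M-V/def2-TZVP//B3LYP-D3(BJ)/def2-SVP in the gas phase lies 1.2 kcal/mol over the calculated value and counts as a hit.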